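In `c1cc([C:2]2=[CH:1][C:4](=[O:6])[C:9](=[O:3])[O:8]2)ccc1C1CC1>>c1cc([C:2]([CH:1]=[C:4]=[O:6])=[O:8])ccc1C1CC1.[C-:9]#[O+:3]`, which bonds have to be made and which broken: what becomes of O8-C9 and C9-C4, and of the bonds around them?

As drawn, from left to right, this step is a loss of carbon monoxide from a furan-2,3-dione to an alpha-oxoketene.

What does the reactant hold? Its five-membered ring is made of C2, C1, C4, C9 and O8. O8 is the one ring oxygen, and it links C9 to C2. C4 and C9 are neighbouring ring carbons, and each carries an exocyclic oxygen by a double bond: O6 on C4, O3 on C9. C1 bears one hydrogen and is joined to C2 by the one carbon-carbon double bond of the ring. C2 carries the aryl group, a benzene ring with a cyclopropyl group para to C2.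

Which bonds are lost? O8-C9 breaks and C9-C4 breaks. These are the two bonds that hold C9 in the ring, and C9 leaves with O3 attached. No pair of atoms that stands apart in the reactant is joined in the products.

What is new in the products? C9-O3 rises to a triple bond in carbon monoxide, drawn with a negative formal charge on C9 and a positive one on O3. O8-C2 rises to a double bond, and O8 is now a ketone oxygen on C2. C1-C2 drops to a single bond. C4-C1 rises to a double bond, and C4 now bears two double bonds, one to C1 and one to O6: this is the ketene unit. C1 keeps its hydrogen and C2 its aryl group.

How high is the barrier of this step?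

Barriers from the reactant at its lowest located minimum, in electronic energy, in the gas phase, on geometries optimised at B3LYP-D3(BJ)/def2-SVP. The barrier of this step: 28.9 kcal/mol at B3LYP-D3(BJ)/def2-SVP; 25.9 kcal/mol at B3LYP-D3(BJ)/def2-TZVP; the move, -3.0 kcal/mol. The 219 steps of its class computed alike show -3.4 kcal/mol in the median for that change, eight of ten between -4.3 kcal/mol and -2.9 kcal/mol: this step lies inside that span. The barrier at B3LYP-D3(BJ)/def2-SVP with the class's median added came within 0.9 kcal/mol of the barrier at B3LYP-D3(BJ)/def2-TZVP in eight of ten or more of these steps: allow for as much on a next step of the class. Held against this step: the sum, 25.5 kcal/mol, lies 0.4 kcal/mol from the barrier at B3LYP-D3(BJ)/def2-TZVP, 25.9 kcal/mol: inside the allowance.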